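Both reactions bring the same molecule, `[O-:2][N+:6]#[C:7]Cl`, onto a cyclohexene ring: the acetyl member has the partner `CC(=O)[C:1]1=[CH:8]CCCC1`, and the methoxy member has the partner `CO[C:1]1=[CH:8]CCCC1`. As drawn, the first molecule is a row of three atoms, C7, N6 and O2, with chlorine on C7, a formal positive charge on N6 and a formal negative charge on O2. Two bonds form, C7-C1 and O2-C8, the N6-C7 triple bond drops to a double bond, and the ring bond C1-C8 drops to a single bond. The two members differ in the group on C1 and in nothing else. That group therefore sits directly on an atom that gains a bond, and C8 stands next to it.

From the structures, the forecaster reasoned that the methoxy group would push electron density into the double bond. It reasoned that the chlorine on C7 would leave the dipole short of electrons, and that the enol ether would be a well-matched partner. The forecaster expected the acetyl group to pull electron density out of the double bond, and it judged that the frontier gap would be larger with that partner. The forecaster concluded that the methoxy member would have the lower barrier, and that the donor-acceptor match would set the size of the gap.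

Unless something else is named, an energy here is an electronic energy at ωB97M-V/def2-TZVP on geometries from B3LYP-D3(BJ)/def2-SVP in the gas phase, and a barrier is counted from the separated molecules. On the direction of the effect, the blind forecast that the methoxy member would have the lower barrier does not hold: the barrier in electronic energy above the separated molecules at ωB97M-V/def2-TZVP//B3LYP-D3(BJ)/def2-SVP in the gas phase for the acetyl member, 8.3 kcal/mol, is lower than that for the methoxy member, 12.8 kcal/mol. The blind forecast of 3.0 kcal/mol for the gap by which the methoxy member would lie below the other, both barriers taken in electronic energy above the separated molecules at ωB97M-V/def2-TZVP//B3LYP-D3(BJ)/def2-SVP in the gas phase, came out 7.5 kcal/mol too large. Read from one member to the other, the barrier in electronic energy above the separated molecules at ωB97M-V/def2-TZVP//B3LYP-D3(BJ)/def2-SVP in the gas phase of the acetyl member lies 4.5 kcal/mol below that of the methoxy member.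

The next question is what the two saddle points look like, beginning at C1, where the group sits. The bond closing there is C7-C1, and its partner at the other end of the dipole is O2-C8. The optimised structures have C7-C1 at 2.26 Å and O2-C8 at 2.35 Å at the transition state of the acetyl member, and C7-C1 at 2.25 Å and O2-C8 at 2.39 Å at the transition state of the methoxy member. For the bond at the ring carbon C8, O2-C8 at the transition state of the acetyl member, 2.35 Å, is shorter than that bond at the transition state of the methoxy member, 2.39 Å. By bond order is meant the Wiberg bond order in the IAO basis, at B3LYP-D3(BJ)/def2-SVP. With the bond orders brought in, the two members are about the same in the C7-C1 distance, the mean share of their change in bond order that the two forming bonds have made and the synchronicity, all at the transition state. The transition state is early in both members.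

Both steps end in a bicycle, `CC(=O)[C@]12CCCC[C@H]1ON=C2Cl` for the acetyl member and `CO[C@]12CCCC[C@H]1ON=C2Cl` for the methoxy member, in which a new five-membered ring is fused to the six-membered one. For the whole step, the reaction energy in electronic energy between the separate, relaxed molecules of the two sides at ωB97M-V/def2-TZVP//B3LYP-D3(BJ)/def2-SVP in the gas phase for the methoxy member, -57.1 kcal/mol, and that for the acetyl member, -57.0 kcal/mol, are about the same.

The energies from the geometry optimisations give a second pair of barriers. The barrier in electronic energy above the separated molecules at B3LYP-D3(BJ)/def2-SVP in the gas phase for the methoxy member, 6.5 kcal/mol, is higher than that for the acetyl member, 2.6 kcal/mol.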